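Exam question: how high is the barrier of the step `COC(OC)[CH2:7][C:5][N:9](C)C>>COC(OC)/[CH:7]=[CH:5]/[N:9](C)C`, and what does that one word stand for?

On the left, C5 carries the dimethylamino group through N9, and its one other neighbour is C7. C7 is a methylene carbon: it holds H7 and a second hydrogen, and it is joined to the carbon that bears two methoxy groups. On the right, the former H7 stands on C5 and the nitrogen group is still in place. The H7-C7 bond breaks, the H7-C5 bond forms, and C7-C5 rises to a double bond.

The step drawn here, read from left to right, is a 1,2-shift of hydrogen in a singlet carbene.

Three questions are open. How high does the saddle point stand above the carbene? What happens to that height when the kind of energy changes? What happens to it when the geometries stay and the level of theory changes?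

Unless something else is named, an energy here is an electronic energy at ωB97M-V/def2-TZVP on geometries from B3LYP-D3(BJ)/def2-SVP in the gas phase, and a barrier is counted from the reactant at its lowest located minimum. For this hydrogen shift the calculation gives a barrier in electronic energy above the reactant at its lowest located minimum at ωB97M-V/def2-TZVP//B3LYP-D3(BJ)/def2-SVP in the gas phase that comes to 32.1 kcal/mol.

Now the kind of energy. Zero-point energy is the vibrational energy that a molecule keeps even in its lowest quantum state. With that term included, the step has a barrier in electronic energy with zero-point energy above the reactant at its lowest located minimum at ωB97M-V/def2-TZVP//B3LYP-D3(BJ)/def2-SVP in the gas phase that comes to 29.6 kcal/mol. Enthalpy comes next, with a barrier in enthalpy above the reactant at its lowest located minimum at ωB97M-V/def2-TZVP//B3LYP-D3(BJ)/def2-SVP in the gas phase that comes to 29.4 kcal/mol. Free energy brings a barrier in free energy (harmonic, 1 atm) above the reactant at its lowest located minimum at ωB97M-V/def2-TZVP//B3LYP-D3(BJ)/def2-SVP in the gas phase that comes to 30.6 kcal/mol. With the low modes handled apart, the step shows a barrier in free energy (low modes after Grimme, 1 atm) above the reactant at its lowest located minimum at ωB97M-V/def2-TZVP//B3LYP-D3(BJ)/def2-SVP in the gas phase that comes to 29.9 kcal/mol. The standard state is the remaining choice. Under the harmonic treatment, the step then has a barrier in free energy (harmonic, 1 M) above the reactant at its lowest located minimum at ωB97M-V/def2-TZVP//B3LYP-D3(BJ)/def2-SVP in the gas phase that comes to 30.6 kcal/mol. Under the low-mode treatment, it has a barrier in free energy (low modes after Grimme, 1 M) above the reactant at its lowest located minimum at ωB97M-V/def2-TZVP//B3LYP-D3(BJ)/def2-SVP in the gas phase that comes to 29.9 kcal/mol.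

Next, the level of theory on unchanged structures. With the saddle point and the minima on both sides kept as optimised at B3LYP-D3(BJ)/def2-SVP, the barrier in electronic energy above the reactant at its lowest located minimum in the gas phase comes to 30.4 kcal/mol at B3LYP-D3(BJ)/def2-SVP, 33.0 kcal/mol at B3LYP/6-31G(d), 31.9 kcal/mol at B3LYP-D3(BJ)/def2-TZVP, 31.8 kcal/mol at ωB97X-D/def2-TZVP and 32.1 kcal/mol at ωB97M-V/def2-TZVP. Each of these can also be read as a shift. For the smaller basis set without the dispersion term, going from B3LYP-D3(BJ)/def2-SVP to B3LYP/6-31G(d)//B3LYP-D3(BJ)/def2-SVP, in electronic energy in the gas phase, raises the barrier, counted from the reactant at its lowest located minimum, by 2.6 kcal/mol. For the same functional with the larger basis set, going from B3LYP-D3(BJ)/def2-SVP to B3LYP-D3(BJ)/def2-TZVP//B3LYP-D3(BJ)/def2-SVP, in electronic energy in the gas phase, raises the barrier, counted from the reactant at its lowest located minimum, by 1.5 kcal/mol. Finally, going from B3LYP-D3(BJ)/def2-SVP to ωB97X-D/def2-TZVP//B3LYP-D3(BJ)/def2-SVP, in electronic energy in the gas phase, raises the barrier, counted from the reactant at its lowest located minimum, by 1.4 kcal/mol.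

The path ends at the alkene drawn on the right. The step has a reaction energy of -34.4 kcal/mol in electronic energy between the minima at the two ends of the path at B3LYP-D3(BJ)/def2-SVP in the gas phase. It also has a reaction energy of -30.6 kcal/mol in electronic energy between the minima at the two ends of the path at ωB97M-V/def2-TZVP//B3LYP-D3(BJ)/def2-SVP in the gas phase.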